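How high is the barrier for handing the thienyl group from boron to palladium in this coupling step? Here is the step: `[Pd+:2]([c:8]1cccc(C(=O)c2cc(C)ccc2OCc2ocn[n:5]2)c1)(<-[P:3](C)(C)C)<-[OH:7][B-:6](O)(O)[c:4]1cccs1>>[Pd:2]([c:8]1cccc(C(=O)c2cc(C)ccc2OCc2ocn[n:5]2)c1)(<-[P:3](C)(C)C)([c:4]1cccs1)<-[OH:7][B:6](O)O`. What happens here is the transmetalation of an aryl boronate to palladium. Palladium holds the aryl ring at C8 and the borate oxygen O7, which also carries H7. The phosphine is trimethylphosphine, bound through P3. B6 carries O7, hydroxyl groups and the thienyl ring at C4. The aryl ring bears a ketone leading to a second benzene ring, whose ether arm ends in an oxadiazole ring holding N5. One bond is made, Pd2-C4, and one is lost, C4-B6.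

Working blind from the drawing, the forecaster took palladium for a cationic centre with the site opposite P3 open or only weakly filled, and the whole complex as neutral, the negative charge of the borate offsetting the positive charge on the metal. N5 might loosely occupy that site, but the long tether would make this a modest stabilisation, and it would have to be released anyway. The electron-rich C4, already on a polarised bond to tetrahedral boron, should lean into the vacant site through a ring of palladium, O7, B6 and C4, with no ligand needing to leave, and that pointed to a modest barrier, kept from vanishing by ring strain and by the strong donation from P3 into the site opposite it. The saddle point was pictured as early to central, with C4-B6 only partly stretched and the palladium contact to C4 still longer than its final value. Boron would end as a neutral trigonal boric acid, held only weakly through O7, which sits opposite the strongly donating aryl C8. Gaining a strong bond from palladium to carbon and relieving the charge separation should outweigh the lost bond from boron to carbon, and the step looked clearly downhill.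

Energies are electronic, for the gas phase, and a barrier counts from the starting minimum. Trained on ωB97M-V/def2-TZVPD data, the neural network potential OrbMol v2 supplied geometries and energies; only one starting conformer was followed. The calculation gives a barrier of 9.1 kcal/mol, along with a return barrier of 17.6 kcal/mol. Counted from the start, the final form is 8.5 kcal/mol lower. The forecast of 11.0 kcal/mol for the barrier was 1.9 kcal/mol too high. The forecast of -17.0 kcal/mol for end minus start was 8.5 kcal/mol too low.

Now the geometry. At the top of the barrier C4 stands opposite P3, and O7 opposite C8. Pd2-C4 reads 2.12 Å at the top of the barrier, against 2.32 Å in the starting form and 2.05 Å in the final form. The guess for the forming bond at the saddle point, 2.27 Å, lay 0.15 Å too long. C4-B6 is 1.66 Å in the starting form and 2.07 Å at the top of the barrier. For the breaking bond at the saddle point the guess was 1.80 Å, 0.27 Å too short. The sum of the three oxygen-boron-oxygen angles at B6 reads 346° at the top of the barrier, against 330° in the starting form and 360° in the final form. In the starting form B6-O7 is 1.55 Å, at the top of the barrier 1.48 Å, in the final form 1.38 Å. The angle Pd2-C4-B6 is 85° in the starting form and 79° at the top of the barrier. The angle P3-Pd2-C4 goes from 172° at the top of the barrier to 177° in the final form.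

Keep an eye on the tether as well. The contact H7···N5 is 6.1 Å in the starting form, 6.1 Å at the top of the barrier and 2.0 Å in the final form. The other arrangement of the groups round palladium was not computed.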